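Start with the structures as drawn: `C[C:1]#[N+:8][CH2-:2].COC[CH:9]=[C:6](C)C>>COC[C@H:9]1[C:1](C)=[N:8][CH2:2][C:6]1(C)C`. In `[CH2-:2][N+:8]#[C:1]C`, C1 bears a methyl group and is joined to N8, and N8 is joined to C2, a methylene end. In `[CH:1]#[N+:8][CH2-:2]`, C1 bears a hydrogen in place of that methyl group. Nothing else differs between the two reactions, which we call the methyl member and the hydrogen member. The partner `COC[CH:9]=[C:6](C)C` has a methoxymethyl chain on C9 and two methyl groups on C6. The varied group sits directly on an atom that gains a bond: C1-C9 forms, and C2-C6 forms in the same step.

From the structures alone, what should a methyl group on C1 do? The forecaster reasoned that it would donate into the dipole and weaken the interaction between the empty orbital of the dipole and the filled orbital of the alkene. It reasoned that the same group would also stabilise the separated dipole. It thought that the methyl group would come near the methoxymethyl chain and the methyl groups on C6, and that this would add a penalty. The hydrogen member was thought to have none of these penalties. The forecaster concluded that the hydrogen member should have the lower barrier, and it guessed a size for the gap.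

Any energy needs its terms fixed: energies are given in electronic energy at ωB97M-V/def2-TZVP//B3LYP-D3(BJ)/def2-SVP in the gas phase and a barrier is counted from the separated molecules, unless something else is named. The blind forecast that the hydrogen member would have the lower barrier does not hold: the barrier in electronic energy above the separated molecules at ωB97M-V/def2-TZVP//B3LYP-D3(BJ)/def2-SVP in the gas phase for the methyl member, 9.5 kcal/mol, is lower than that for the hydrogen member, 11.7 kcal/mol. On the size of the gap, the blind forecast of 2.0 kcal/mol for the gap by which the hydrogen member would lie below the other, both barriers taken in electronic energy above the separated molecules at ωB97M-V/def2-TZVP//B3LYP-D3(BJ)/def2-SVP in the gas phase, came out 4.2 kcal/mol too large. What, then, does the change on C1 do, counted from one member to the other? In the calculation, the barrier in electronic energy above the separated molecules at ωB97M-V/def2-TZVP//B3LYP-D3(BJ)/def2-SVP in the gas phase of the methyl member lies 2.2 kcal/mol below that of the hydrogen member.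

A barrier alone leaves the bonds unexamined. Charges and bond orders need their own definition: the bond orders are of Wiberg's kind, in the IAO basis and the charges are IAO charges, at B3LYP-D3(BJ)/def2-SVP. The methyl group stands on C1. The bond to ask about next is C1-C9, and C2-C6 has to be weighed against it. At the transition state of the hydrogen member, C1-C9 and C2-C6 are about equally far along, and C1-C9 and C2-C6 are about equally far along at the transition state of the methyl member. And where on the path do the two saddle points stand? The transition state is early in both members. What about overall progress and the charges at the alkene end? The two members are about the same in the mean share of their change in bond order that the two forming bonds have made, the charge on C9, the charge on C6 and the synchronicity, all at the transition state.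

What remains is the charge on the atoms of the other partner. At C1, which bears the change, the charge on C1 at the transition state of the hydrogen member, -0.10 e, is more negative than that at the transition state of the methyl member, 0.07 e. At C2, the charge on C2 at the transition state of the methyl member, -0.27 e, is more negative than that at the transition state of the hydrogen member, -0.24 e.

Where does the step end? The reaction energy in electronic energy between the separate, relaxed molecules of the two sides at ωB97M-V/def2-TZVP//B3LYP-D3(BJ)/def2-SVP in the gas phase for the methyl member, -77.2 kcal/mol, is lower than that for the hydrogen member, -75.9 kcal/mol.

One check remains for a sceptic: what does the functional used for the geometries give for the two barriers? The barrier in electronic energy above the separated molecules at B3LYP-D3(BJ)/def2-SVP in the gas phase for the hydrogen member, 8.3 kcal/mol, is higher than that for the methyl member, 5.4 kcal/mol.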